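Reacting atoms and what sits on them, as drawn: `COC(=O)C[N+:9]([B-:5](Cl)(Cl)[CH2:8][CH:7]=[CH2:2])=[CH2:1]>>COC(=O)C[N:9]([B:5](Cl)Cl)[CH2:1][CH2:2][CH:7]=[CH2:8]`. The step drawn here, read from left to right, is a transfer of the allyl group from boron to the imine carbon within the adduct of an allylborane with an imine, over a ring of six, giving an aminoborane. Boron B5 carries two chlorines, N9, and the allyl group through its methylene C8, and it bears the formal minus charge. N9 bears the formal plus charge and has, besides B5, a double bond to the methylene end C1 and a single bond to a methylene carrying the methyl ester group. Within the allyl group, C8 is joined to the methine C7, and C7 is double-bonded to the terminal methylene C2. In the product, B5 and N9 carry no formal charge, and the chain on N9 ends in a vinyl group made of C7 and C8. Reading across: C2-C1 forms, a new carbon-carbon bond between two methylene ends. C8-B5 breaks. C7-C8 rises to a double bond, C2-C7 drops to a single bond, and N9-C1 drops to a single bond. The ring at the saddle point is a chair. A barrier is counted from the reactant at its lowest located minimum; nothing was optimised in a solvent model: the gas-phase geometries are kept, and the energy in such a model is computed on them as they are; barriers are told in electronic energy, at B3LYP-D3(BJ)/def2-SVP. From the gas phase to a conductor-like polarizable continuum model of toluene this step's barrier goes from 3.5 kcal/mol to 4.5 kcal/mol, and the shift is +1.0 kcal/mol. Taking the 192 counted steps of the class together, eight of ten shifts lie from +0.6 kcal/mol to +1.8 kcal/mol, around a median of +1.1 kcal/mol; this step belongs to those counted and lies within that span. For a further step that belongs to this class, the barrier in the conductor-like model of toluene is estimated as the one in the gas phase plus 1.1 kcal/mol; the margin on that is 0.7 kcal/mol (so far does the span reach from its median); the margin is as wide as the shift scatters in the class and says nothing of a model's accuracy; with 0.7 kcal/mol of margin on 1.1 kcal/mol, eight cases of ten share the sign of the shift, while its size runs from +0.6 kcal/mol to +1.8 kcal/mol: which way is settled, how far is not. For the step at hand, 3.5 kcal/mol plus 1.1 kcal/mol gives 4.6 kcal/mol, and the calculation in the conductor-like model of toluene has 4.5 kcal/mol, and that leaves 0.1 kcal/mol, inside the margin; had nothing been added, 1.0 kcal/mol would lie between the two.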